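`[F:1][C:3][F:5].CC(C)(F)[C:9]#[CH:8]>>CC(C)(F)[C:9]1=[CH:8][C:3]1([F:1])[F:5]`

`[F:1][C:3][F:5].CC(C)(c1cccc(F)c1)[C:9]#[CH:8]>>CC(C)(c1cccc(F)c1)[C:9]1=[CH:8][C:3]1([F:1])[F:5]`

Each of the two reactions drawn here, read from left to right, is an addition of a singlet carbene to an alkyne (a cyclopropene forms).

Both reactions share the same carbene and the same alkyne unit. The carbene is difluorocarbene, whose carbon C3 carries F1 and F5 and has no other bonded atom. The alkyne is terminal: C8 carries the hydrogen, and C9 carries a saturated carbon that bears two methyl groups. In each reaction two bonds form, C3-C8 and C3-C9, and both of them join the carbene carbon to the alkyne. No bond breaks as drawn. C8-C9 is drawn as a triple bond in the alkyne and as a double bond in the product.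

The one change lies on the saturated carbon, at its remaining position. The fluoro member has a fluorine atom there. The 3-fluorophenyl member has a benzene ring there, attached through one ring carbon and carrying a fluorine atom at the meta position. The saturated carbon is bonded to C9, and none of its bonds forms or breaks. The changed group therefore stands one carbon away from the reacting atom C9, and it is bonded to none of the reacting atoms.

Each product holds a three-membered ring with one double bond, a cyclopropene. Its ring atoms are C3, C8 and C9. C3 bears F1 and F5, C8 bears the hydrogen, and C9 bears the saturated carbon with its two methyl groups and the changed group.

Which barrier is the lower is said only for gaps over 1.0 kcal/mol; all barriers here come from one level, B3LYP-D3(BJ)/def2-SVP, in the gas phase; one set of geometries, from B3LYP-D3(BJ)/def2-SVP, serves both kinds of energy, and the harmonic frequencies come from there too; a barrier means, for both members, the height above the separated molecules; 298.15 K and 1 atm, ideal gas, are the conditions of the free energies; two freely moving molecules have become one body at the saddle point, which trades translation and rotation for vibration, and the free energy counts this trade where the electronic energy does not.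

The fluoro member comes to a barrier of 4.8 kcal/mol in electronic energy, the 3-fluorophenyl member to one of 5.7 kcal/mol; the gap, 0.9 kcal/mol, is too close to call.

In free energy the calculation gives 16.0 kcal/mol for the fluoro member and 17.5 kcal/mol for the 3-fluorophenyl member; the gap is 1.5 kcal/mol, and the lower barrier is the fluoro member's.

The barriers move by +11.2 kcal/mol for the fluoro member and by +11.8 kcal/mol for the 3-fluorophenyl member between electronic energy and free energy; taken as the 3-fluorophenyl member's barrier less the fluoro member's, the gap is +0.9 kcal/mol in electronic energy and +1.5 kcal/mol in free energy, a move of 0.6 kcal/mol.

With 79 pairs of 36 reactions of this class counted, 11.8 kcal/mol is the median size of a barrier's move and 0.2 kcal/mol that of a gap's; eight of ten gaps move by 0.5 kcal/mol or less; the order that is called in electronic energy, in 33 pairs, stands in free energy in 30, is turned round in none and is too close to call in 3; the count takes in this pair too.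

As for a further pair of this class, the estimate of the gap in free energy is the gap in electronic energy, to within 0.5 kcal/mol in eight cases of ten; a barrier by itself moves by 11.8 kcal/mol in the median, at least twice as far as a gap (0.2 kcal/mol); none of these numbers says how accurate the harmonic treatment is.

Here the gap moves by 0.6 kcal/mol, which is beyond the allowance of 0.5 kcal/mol; the order of the two is too close to call in electronic energy and called in free energy, with the fluoro member the lower.

How often such an estimate holds was counted on some computed cases of the class; for further cases it may hold less often.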